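`Cl/[CH:7]=[CH:5]\[CH:2]=[CH2:9].O=C1C=C(Br)C(=O)[CH:6]=[CH:4]1`

Notes to self on this cycloaddition. Two new bonds have to be made: C9-C6 forms and C7-C4 forms. Nothing is broken outright. In the diene `[CH2:9]=[CH:2]/[CH:5]=[CH:7]\Cl`, C9-C2 drops to a single bond, C5-C7 drops to a single bond, and C2-C5 rises to a double bond. In the quinone `O=C1[CH:4]=[CH:6]C(=O)C(Br)=C1`, C6-C4 drops to a single bond. The chlorine sits on C7, one terminus of the diene; the bromine sits on the other alkene of the quinone ring, away from C6 and C4. The reacting atoms form a ring of six at the transition state, and the approach is exo. Product: `O=C1C=C(Br)C(=O)[C@@H]2CC=C[C@H](Cl)[C@H]12`.

Open questions. How high is the barrier? Which number do I mean when I say that word? How far does the answer move with the kind of energy, and with the zero of the count?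

Convention for these notes: energies are given in electronic energy at ωB97M-V/def2-TZVP//B3LYP-D3(BJ)/def2-SVP in the gas phase, unless something else is named, and a barrier is counted from the separated molecules. In that convention the saddle point shows a 22.2 kcal/mol barrier in electronic energy above the separated molecules at ωB97M-V/def2-TZVP//B3LYP-D3(BJ)/def2-SVP in the gas phase.

Now the kinds of energy. With vibrations in their ground state, the calculation has a 23.7 kcal/mol barrier in electronic energy with zero-point energy above the separated molecules at ωB97M-V/def2-TZVP//B3LYP-D3(BJ)/def2-SVP in the gas phase. The thermal step next comes out as a 23.0 kcal/mol barrier in enthalpy above the separated molecules at ωB97M-V/def2-TZVP//B3LYP-D3(BJ)/def2-SVP in the gas phase.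

The free energy of activation is the difference in free energy between the transition state and the chosen starting point, and it is the quantity that enters the rate expression. For this step I get a 37.6 kcal/mol barrier in free energy (harmonic, 1 atm) above the separated molecules at ωB97M-V/def2-TZVP//B3LYP-D3(BJ)/def2-SVP in the gas phase. On the geometry level itself, going from electronic energy to free energy (harmonic, 1 atm) at B3LYP-D3(BJ)/def2-SVP in the gas phase raises the barrier, counted from the separated molecules, by 15.4 kcal/mol. Treating the soft vibrations differently yields a 38.3 kcal/mol barrier in free energy (low modes after Grimme, 1 atm) above the separated molecules at ωB97M-V/def2-TZVP//B3LYP-D3(BJ)/def2-SVP in the gas phase. Changing the standard state as well, the computed value is a 36.4 kcal/mol barrier in free energy (low modes after Grimme, 1 M) above the separated molecules at ωB97M-V/def2-TZVP//B3LYP-D3(BJ)/def2-SVP in the gas phase.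

Then the starting point of the count. The two partners form a complex, which is a second zero. From there the same saddle point means a 25.0 kcal/mol barrier in electronic energy above the complex of the two partners at ωB97M-V/def2-TZVP//B3LYP-D3(BJ)/def2-SVP in the gas phase. The free energy counted that way is a 29.4 kcal/mol barrier in free energy (harmonic, 1 atm) above the complex of the two partners at ωB97M-V/def2-TZVP//B3LYP-D3(BJ)/def2-SVP in the gas phase. How far apart do the two zeros lie on the geometry level? There, counted from the complex of the two partners the barrier in electronic energy at B3LYP-D3(BJ)/def2-SVP in the gas phase is 5.9 kcal/mol higher than counted from the separated molecules. Keep basis-set superposition in mind: with a double-zeta basis, partners that sit close use each other's basis functions, so the complex and the saddle point both come out a few kcal/mol too low relative to the separated molecules.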